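What does it cost to join these two molecules? I write the step down and read it. Here it is as drawn: `C(n1c(n(C[CH:9]=[CH2:3])c(=O)c2nc([nH]c12)-c1c(cc(cc1)Cl)N)=O)C=C.[N+:7]([O-:2])#[C:6]c1ccc(cc1)F>>c1(Cl)cc(c(cc1)-c1[nH]c2c(c(n(C[C@H:9]3[CH2:3][C:6](c4ccc(F)cc4)=[N:7][O:2]3)c(n2CC=C)=O)=O)n1)N`.

This is a cycloaddition of a nitrile oxide to a terminal alkene.

I begin with the substrate. A six-membered ring with two carbonyl groups is fused to a five-membered ring. The five-membered ring carries a phenyl ring with a chlorine and an amino group. Two allyl arms stand on ring nitrogens, and the labels mark only one of them. That arm stands on the nitrogen between the two carbonyl groups. Its C9 bears a methylene group linked to that nitrogen, and its C3 is the terminal methylene. The other arm has no label, so I leave it alone.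

Now the fluorophenyl nitrile oxide. C6 carries the fluorophenyl ring. N7 has a formal plus charge and O2 a formal minus charge.

Next I pair the atoms. C3-C6 forms. C9-O2 forms. C3-C9 turns into a single bond. C6-N7 is drawn triple in the reactant and double in the product. N7-O2 is drawn single on both sides, and I leave that one to its bond order. The product holds a new five-membered ring.

I have my questions. How long are the new contacts at the saddle point? How much bond stands in each? Which partner gives up electrons? OrbMol v2 (a neural network potential) yielded coordinates and energies. The potential aims to copy ωB97M-V/def2-TZVPD. Geometries and energies both include a correction from a small network trained on similar steps at the potential's target DFT level.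

I take the lengths now. The new contacts span 2.15 Å for C3-C6 and 2.32 Å for C9-O2 at the saddle point. Set beside those, the ring bonds of the other side show C3-C6 measuring 1.51 Å at the path's product end and C9-O2 measuring 1.45 Å in the path's last minimum.

I fix one convention before the bonds: GFN2-xTB yielded both the charges and the Wiberg bond orders. The new bonds carry a bond order of 0.27 for C3-C6 at the saddle point and a bond order of 0.18 for C9-O2. The other bonds on my list show a bond order of 1.69 for C3-C9, a bond order of 2.04 for C6-N7 and a bond order of 1.40 for N7-O2.

On to the electrons. The substrate has given up electron density at the saddle point, and the fluorophenyl nitrile oxide has taken up electron density at the transition state.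

Now I turn to energy.

One thing to fix here: the zero is the isolated molecules, with gas-phase electronic energy.

How high is the climb? The cost of joining them is a barrier that comes to 8.3 kcal/mol. The path was traced from a single starting conformer.

And how do the two sides compare? This step has a -55.8 kcal/mol reaction energy between the isolated, relaxed molecules of both sides.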